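`FC(F)(F)[C:6]#[N+:7][O-:1].FC(F)(F)[C:9]1=[CH:3]CCCC1`

A trifluoromethyl group sits on C6, the carbon end of the nitrile oxide, whose chain runs on through N7 to O1. A second trifluoromethyl group sits on C9, one end of the double bond in the six-membered carbon ring, while the other end, C3, bears a hydrogen. The step as drawn is `FC(F)(F)[C:6]#[N+:7][O-:1].FC(F)(F)[C:9]1=[CH:3]CCCC1>>FC(F)(F)[C:6]1=[N:7][O:1][C@:9]2(C(F)(F)F)CCCC[C@H:3]12`. As drawn, from left to right, this step is a 1,3-dipolar cycloaddition of a nitrile oxide to an alkene. C6 bonds to C3 and O1 bonds to C9, so C6-C3 and O1-C9 are new bonds and a ring of five atoms closes onto the six-membered ring.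

A trisubstituted alkene set in a ring should give a barrier above that of a simple nitrile oxide and a terminal alkene. The forecaster reasoned that approach to C9 would be impeded, with the trifluoromethyl group standing where O1 would attack. The forecaster thought that both trifluoromethyl groups would lower the frontier orbitals of their partners, and that the main orbital interaction would be weaker for it. The reaction energy should be negative, since pi bonds would be traded for new sigma bonds and the dipole would start high in energy. The forecaster thought that the quaternary centre at C9 and the fused ring would cost some energy in return.

How high, then, is the saddle point? Unless something else is named, an energy here is an electronic energy at ωB97M-V/def2-TZVP on geometries from B3LYP-D3(BJ)/def2-SVP in the gas phase and a barrier is counted from the separated molecules. The calculation gives a barrier that comes to 13.2 kcal/mol above the separated molecules, in electronic energy at ωB97M-V/def2-TZVP//B3LYP-D3(BJ)/def2-SVP in the gas phase. The blind forecast of 16.0 kcal/mol for the barrier in electronic energy above the separated molecules at ωB97M-V/def2-TZVP//B3LYP-D3(BJ)/def2-SVP in the gas phase proved 2.8 kcal/mol too high.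

The same saddle point can be quoted in other kinds of energy. With zero-point energy, the step has a barrier that comes to 13.8 kcal/mol above the separated molecules, in electronic energy with zero-point energy at ωB97M-V/def2-TZVP//B3LYP-D3(BJ)/def2-SVP in the gas phase. Enthalpy yields a barrier that comes to 13.4 kcal/mol above the separated molecules, in enthalpy at ωB97M-V/def2-TZVP//B3LYP-D3(BJ)/def2-SVP in the gas phase. The harmonic free energy at a standard pressure shows a barrier that comes to 28.8 kcal/mol above the separated molecules, in free energy (harmonic, 1 atm) at ωB97M-V/def2-TZVP//B3LYP-D3(BJ)/def2-SVP in the gas phase. Treating the low modes after Grimme leaves a barrier that comes to 28.3 kcal/mol above the separated molecules, in free energy (low modes after Grimme, 1 atm) at ωB97M-V/def2-TZVP//B3LYP-D3(BJ)/def2-SVP in the gas phase. The standard state of a free energy for dissolved species refers each species to a fixed concentration in place of a fixed pressure. On that footing, the harmonic treatment shows a barrier that comes to 26.9 kcal/mol above the separated molecules, in free energy (harmonic, 1 M) at ωB97M-V/def2-TZVP//B3LYP-D3(BJ)/def2-SVP in the gas phase. The treatment of low modes after Grimme then shows a barrier that comes to 26.4 kcal/mol above the separated molecules, in free energy (low modes after Grimme, 1 M) at ωB97M-V/def2-TZVP//B3LYP-D3(BJ)/def2-SVP in the gas phase.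

What remains is where the step leads. The path ends with a reaction energy that comes to -49.3 kcal/mol between the minima at the two ends of the path, in electronic energy at ωB97M-V/def2-TZVP//B3LYP-D3(BJ)/def2-SVP in the gas phase. The geometry method has a reaction energy that comes to -40.0 kcal/mol between the minima at the two ends of the path, in electronic energy at B3LYP-D3(BJ)/def2-SVP in the gas phase. The two sides show a reaction energy that comes to -54.8 kcal/mol between the separate, relaxed molecules of the two sides, in electronic energy at ωB97M-V/def2-TZVP//B3LYP-D3(BJ)/def2-SVP in the gas phase. The blind forecast of -40.0 kcal/mol for the reaction energy in electronic energy between the separate, relaxed molecules of the two sides at ωB97M-V/def2-TZVP//B3LYP-D3(BJ)/def2-SVP in the gas phase proved 14.8 kcal/mol too high.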